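The forecaster had only the drawn structures, the bonds that change, and the method to be used; it saw no energy, no length and no bond order from the calculation. What the drawing shows is this: partner A is `C[Si](C)(C)[N:6]=[N+:7]=[N-:2]`, which bears N2, N6 and N7, and partner B is `C/[CH:3]=[CH:1]/C#N`, which bears C1 and C3. In partner A the trimethylsilyl group sits on N6, N7 is the middle nitrogen, and N2 is the free end. In partner B the cyano group sits on C1 and a methyl group on C3. In the product a new bond N6-C3 forms and a new bond N2-C1 forms, so a five-membered ring closes with three nitrogens and two carbons in it. The whole reaction is `C[Si](C)(C)[N:6]=[N+:7]=[N-:2].C/[CH:3]=[CH:1]/C#N>>C[Si](C)(C)[N:6]1[N:7]=[N:2][C@H:1](C#N)[C@H:3]1C`.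

The forecaster reasoned that the cyano group pulls electrons out of the alkene. It reasoned that the main orbital contact would therefore run from the filled orbital of the azide to the empty orbital of the alkene. The forecaster mistook the free nitrogen end for the more nucleophilic one, which in an azide is the substituted nitrogen, so it expected the bond from the free nitrogen to the cyano-bearing carbon to be the shorter of the two at the saddle point. The bond from the silyl-bearing nitrogen to the methyl-bearing carbon was expected to be the longer one, since the forecaster thought the silyl and methyl groups would get in each other's way there. For the barrier, the forecaster assumed that azide additions to alkenes are slow. It thought the cyano group would bring the barrier down somewhat, and that the methyl and silyl groups would push it back up. With both new bonds expected to be long, the forecaster judged that the transition state would be early.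

Now to the geometry of the saddle point, where the reacting atoms form a ring of five atoms. The optimised structure has N6-C3 at 2.00 Å at the transition state. For this bond, the forecast of 2.32 Å for N6-C3 came out 0.32 Å too long. On the other side of the ring the calculation finds N2-C1 at 2.19 Å. The forecast of 2.10 Å for N2-C1 came out 0.09 Å too short, which counts as a hit. For scale, the finished ring has N6-C3 at 1.48 Å at the product end of the path and N2-C1 at 1.50 Å.

Next comes the cost of getting there. A word on conventions: unless something else is named, an energy here is an electronic energy at ωB97M-V/def2-TZVP on geometries from B3LYP-D3(BJ)/def2-SVP in the gas phase, and a barrier is counted from the separated molecules. Splitting the climb into its parts on the geometry level, the 24.2 kcal/mol of electronic energy to distort partner A, the 10.8 kcal/mol of electronic energy to distort partner B and the electronic interaction energy of -18.8 kcal/mol between them add up to the barrier of 16.2 kcal/mol in electronic energy above the separated molecules at B3LYP-D3(BJ)/def2-SVP in the gas phase. On the orbital side, the gap from the HOMO of partner A to the LUMO of partner B at B3LYP-D3(BJ)/def2-SVP, 5.7 eV, is smaller than the gap from the HOMO of partner B to the LUMO of partner A at B3LYP-D3(BJ)/def2-SVP, 7.5 eV. With the refined energies the ring closure has a reaction energy of -19.3 kcal/mol in electronic energy between the separate, relaxed molecules of the two sides at ωB97M-V/def2-TZVP//B3LYP-D3(BJ)/def2-SVP in the gas phase. The climb itself comes out as a barrier in electronic energy above the separated molecules at ωB97M-V/def2-TZVP//B3LYP-D3(BJ)/def2-SVP in the gas phase that comes to 21.3 kcal/mol. Against that figure, the blind forecast of 18.0 kcal/mol for the barrier in electronic energy above the separated molecules at ωB97M-V/def2-TZVP//B3LYP-D3(BJ)/def2-SVP in the gas phase came out 3.3 kcal/mol too low.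

What remains is how far the bonds have come at the saddle point. Here, by bond order is meant the Wiberg bond order in the IAO basis, by charge the IAO charge, at B3LYP-D3(BJ)/def2-SVP. In the calculation, N6-C3 has made 45% of its change in bond order at the transition state, and N2-C1 has made 36% of its change in bond order. The bonds already present in the two partners appear as N6-N7 with a bond order of 1.44, N7-N2 with a bond order of 2.09 and C3-C1 with a bond order of 1.40. Over the pair of new bonds, the two forming bonds have made 40% of their change in bond order on average. As to where the saddle point lies on the path, the blind forecast that the transition state would be early does not hold: the transition state is central.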